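Across `O=[C:1]1[CH:8]=[C:5](c2ccc(C(F)(F)F)cc2)[C@H:2]1Cl>>O=[C:1]=[CH:8]/[C:5](c1ccc(C(F)(F)F)cc1)=[CH:2]/Cl` the one bond that has to break is C1-C2, and no new bond between previously unbonded atoms has to be made. C1-C8 rises to a double bond. C5-C2 rises to a double bond. C8-C5 drops to a single bond. In the product C1 ends doubly bonded to both oxygen and C8, C2 keeps its chlorine, and C5 keeps the aryl ring with the trifluoromethyl group. In the reactant, C1, C8, C5 and C2 form a four-membered ring, and the loss of C1-C2 opens it, so the product is an open chain. As drawn, from left to right, this step is an electrocyclic ring opening of a cyclobutenone to a vinylketene.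

The saddle point and the minima on both sides of it were optimised at B3LYP-D3(BJ)/def2-SVP, and every other level named here is a single point on those structures. How high does the saddle point lie above the reactant? How far does that figure differ from level to level? Does the reaction energy keep one sign at all of them? The level is B3LYP-D3(BJ)/def2-SVP in the gas phase and the energies are given in electronic energy, unless something else is named; a barrier is counted from the reactant at its lowest located minimum. The reference for all that comes next is a barrier of 23.2 kcal/mol in electronic energy above the reactant at its lowest located minimum at B3LYP-D3(BJ)/def2-SVP in the gas phase. The two sides of the step stand at a 0.7 kcal/mol reaction energy in electronic energy between the separate, relaxed molecules of the two sides at B3LYP-D3(BJ)/def2-SVP in the gas phase.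

The next single point changes the functional and keeps the basis set. Here the step has a barrier of 25.7 kcal/mol in electronic energy above the reactant at its lowest located minimum at PBE0-D3(BJ)/def2-SVP//B3LYP-D3(BJ)/def2-SVP in the gas phase. The two sides stand at a 4.6 kcal/mol reaction energy in electronic energy between the separate, relaxed molecules of the two sides at PBE0-D3(BJ)/def2-SVP//B3LYP-D3(BJ)/def2-SVP in the gas phase. Going from B3LYP-D3(BJ)/def2-SVP to PBE0-D3(BJ)/def2-SVP//B3LYP-D3(BJ)/def2-SVP, in electronic energy in the gas phase, raises the barrier, counted from the reactant at its lowest located minimum, by 2.5 kcal/mol.

Two further levels share one functional and differ in basis set. The pair opens with a barrier of 26.7 kcal/mol in electronic energy above the reactant at its lowest located minimum at M06-2X/6-31G(d)//B3LYP-D3(BJ)/def2-SVP in the gas phase. For the two sides the same single point gives a 2.9 kcal/mol reaction energy in electronic energy between the separate, relaxed molecules of the two sides at M06-2X/6-31G(d)//B3LYP-D3(BJ)/def2-SVP in the gas phase. Going from B3LYP-D3(BJ)/def2-SVP to M06-2X/6-31G(d)//B3LYP-D3(BJ)/def2-SVP, in electronic energy in the gas phase, raises the barrier, counted from the reactant at its lowest located minimum, by 3.6 kcal/mol. The second member of the pair has a barrier of 25.2 kcal/mol in electronic energy above the reactant at its lowest located minimum at M06-2X/def2-TZVP//B3LYP-D3(BJ)/def2-SVP in the gas phase. Its two sides stand at a -0.6 kcal/mol reaction energy in electronic energy between the separate, relaxed molecules of the two sides at M06-2X/def2-TZVP//B3LYP-D3(BJ)/def2-SVP in the gas phase. Going from B3LYP-D3(BJ)/def2-SVP to M06-2X/def2-TZVP//B3LYP-D3(BJ)/def2-SVP, in electronic energy in the gas phase, raises the barrier, counted from the reactant at its lowest located minimum, by 2.0 kcal/mol.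

One functional remains, on the triple-zeta basis set of the preceding level. It gives the step a barrier of 26.0 kcal/mol in electronic energy above the reactant at its lowest located minimum at ωB97M-V/def2-TZVP//B3LYP-D3(BJ)/def2-SVP in the gas phase. The two sides come out at a 1.5 kcal/mol reaction energy in electronic energy between the separate, relaxed molecules of the two sides at ωB97M-V/def2-TZVP//B3LYP-D3(BJ)/def2-SVP in the gas phase. Going from B3LYP-D3(BJ)/def2-SVP to ωB97M-V/def2-TZVP//B3LYP-D3(BJ)/def2-SVP, in electronic energy in the gas phase, raises the barrier, counted from the reactant at its lowest located minimum, by 2.8 kcal/mol.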